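`O=c1o[cH:9][cH:3][cH:6][cH:4]1.Cc1ccc([CH:2]=[CH2:8])cc1>>Cc1ccc([C@H:2]2[C@@H:4]3C(=O)O[C@@H:9]([CH:3]=[CH:6]3)[CH2:8]2)cc1`

`O=c1o[cH:9][cH:3][cH:6][cH:4]1.CC(=O)O[CH:2]=[CH2:8]>>CC(=O)O[C@H:2]1[C@@H:4]2C(=O)O[C@@H:9]([CH:3]=[CH:6]2)[CH2:8]1`

Taken from left to right as drawn, the one reaction is a Diels-Alder reaction of a 2-pyrone with an alkene and so is the other.

Both drawings have the same pyrone on the left. Its ring runs from the carbonyl carbon through the ring oxygen to C9, C3, C6 and C4, and back to the carbonyl carbon, with double bonds between C9 and C3 and between C6 and C4. Beside it stands an alkene with a double bond between C2 and C8, where C8 is a plain methylene end and C2 carries one group and one hydrogen. On the right of each reaction is a single bridged bicycle. In both reactions, two bonds are new there: C4-C2 forms and C9-C8 forms. C2-C8 drops to a single bond, C3-C9 drops to a single bond and C4-C6 drops to a single bond, while C6-C3 rises to a double bond. No bond is gone altogether. C4 and C9 are now the bridgeheads, linked by three bridges of two atoms each: C6 and C3, C2 and C8, and the carbonyl carbon with the ring oxygen.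

The one change is the group on C2. The 4-methylphenyl member has a 4-methylphenyl ring there, tied to C2 through a ring carbon; the acetoxy member has an acetoxy group, tied to C2 through its oxygen. On the left the group sits directly on C2, an atom whose bonds change, with C8 as its neighbour's partner in the double bond. On the right it sits on that same C2, now bonded to both C4 and C8.

Lower means more negative or less positive, and a lower member is named only where the two differ by more than 1.0 kcal/mol; what is compared throughout is the electronic reaction energy in the gas phase; structures are not part of the comparison: reactants and products are those optimised at B3LYP-D3(BJ)/def2-SVP for both levels; one definition serves both members: right-hand side less left-hand side, taken between the separate, relaxed molecules of the two sides.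

At M06-2X/def2-TZVP the 4-methylphenyl member shows a reaction energy of -25.1 kcal/mol, the acetoxy member one of -27.3 kcal/mol: the acetoxy member is lower in reaction energy by 2.2 kcal/mol.

Taken at ωB97M-V/def2-TZVP, the reaction energy is -29.1 kcal/mol in the 4-methylphenyl member's case and -31.1 kcal/mol in the acetoxy member's: a difference of 2.0 kcal/mol, and the acetoxy member lies lower.

The acetoxy member's reaction energy less the 4-methylphenyl member's equals the energy of an exchange on paper, in which the acetoxy member's reaction runs forwards and the 4-methylphenyl member's backwards.

Putting ωB97M-V/def2-TZVP in place of M06-2X/def2-TZVP shifts the 4-methylphenyl member's reaction energy by -4.0 kcal/mol and the acetoxy member's by -3.8 kcal/mol; the difference between the two changes by 0.2 kcal/mol, from -2.2 kcal/mol to -2.0 kcal/mol.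

In this class, where 178 pairs of 125 reactions are counted, a pair's difference changes by a median of 0.3 kcal/mol, against 3.9 kcal/mol for a reaction energy alone, both as sizes; in eight pairs out of ten the change is 0.5 kcal/mol or less; 116 pairs can be ranked at M06-2X/def2-TZVP, and at ωB97M-V/def2-TZVP the ranking is unchanged in 104, reversed in none and lost, as too close, in 12; this pair was itself counted.

In the case of one more pair from this class, carry the difference at M06-2X/def2-TZVP over unchanged; eight times out of ten the difference at ωB97M-V/def2-TZVP lies within 0.5 kcal/mol of that; in 104 of the 116 ranked pairs the lower member stays the same; single reaction energies are shifted at least twice as much, 3.9 kcal/mol against 0.3 kcal/mol in the median; what is measured is the change of level, not the error of either level.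

This pair: a change of 0.2 kcal/mol in the difference, within the 0.5 kcal/mol that covers eight pairs in ten; the acetoxy member stays the lower member, at M06-2X/def2-TZVP and at ωB97M-V/def2-TZVP.

How often such an estimate holds was counted on some computed cases of the class; for further cases it may hold less often.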